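The bonds to be made in `Br[C:3]#[N+:4][O-:1].c1coc([C:7]#[N:5])n1>>Br[c:3]1[n:4][o:1][c:7](-c2ncco2)[n:5]1` are two: C3-N5 joins a carbon of the first molecule to the nitrogen of the second, and O1-C7 joins the oxygen of the first molecule to a carbon of the second. No bond is drawn as broken outright: the C3-N4 and N5-C7 triple bonds give way to bonds of a new ring. The first molecule is bromonitrile oxide, with a bromine atom on C3, C3 triply bonded to N4, and N4 bonded to O1; N4 carries a formal positive charge and O1 a formal negative charge. The second molecule carries a cyano group, made up of C7 and N5. C7 stands on a carbon of a five-membered oxazole ring, and that ring carbon lies between the ring oxygen and the ring nitrogen. The product holds a new five-membered ring of C3, N4, O1, C7 and N5 and has no formal charges; in it C3 bears the bromine and C7 the oxazole ring.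

33 reactions that we have computed ourselves make up a card (the numbers of one class's reactions, counted together) of this reaction's class: each is, as drawn, a 1,3-dipolar cycloaddition of a nitrile oxide to a nitrile; they all pair a nitrile oxide with a nitrile whose cyano group stands on a saturated carbon or an aromatic ring, a cyanoformate ester, a carbamoyl cyanide, a sulfonyl cyanide, or an N,N-disubstituted cyanamide; in all they have 8 to 11 non-hydrogen atoms. At ωB97M-V/def2-TZVP//B3LYP-D3(BJ)/def2-SVP in the gas phase, all energies are electronic; a barrier counts from the separated molecules. 10.7 kcal/mol is the card's median barrier, and 8.6 kcal/mol to 14.1 kcal/mol holds eight of ten of its barriers. Estimating each member by the median of all the others gives a mean absolute error of 1.8 kcal/mol, and 61% of the members come out within two kcal/mol. Without this reaction in the count the card's median, its estimate, is 10.7 kcal/mol. The calculation on this reaction itself puts the barrier at 12.5 kcal/mol. This barrier lies inside the span in which eight of ten of the card's barriers lie. The estimate stands 1.8 kcal/mol too low, which is about as large as the 1.8 kcal/mol that the card errs by on the mean. At the saddle point, in eight of ten of the card's reactions C3-N5 measures between 1.97 Å and 2.09 Å; the card's estimate is 2.03 Å, the calculated length 2.06 Å; in eight of ten of the card's reactions O1-C7 measures between 2.19 Å and 2.51 Å; the card's estimate is 2.29 Å, the calculated length 2.24 Å.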